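Student: How close can one come to the saddle point of this elimination with nothing but the drawn structures?

Start with what the forecaster could see. It had the reactant `C[S@:7](=[O:5])[CH2:3][CH2:9]CCl`, the two products `C[S:7][OH:5]` and `ClC[CH:9]=[CH2:3]`, the list of bonds that change, and the method that was going to be used. It had no energy, no length and no bond order from the calculation itself.

The drawing alone tells a good deal. S7 carries a methyl group, the oxygen O5 and the methylene carbon C3. C3 is joined to C9, and C9 carries H9 and the chloromethyl group. On the product side the former H9 sits on O5, S7 has let go of C3, and the two carbons are drawn with a double bond between them. So H9-O5 forms, H9-C9 breaks, C3-S7 breaks, S7-O5 drops to a single bond, and C9-C3 rises to a double bond.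

Now the reasoning. The forecaster pictured one cyclic transfer, in which O5 would take H9 while sulfur departs from C3. The forecaster judged the methyl group on sulfur to be a spectator. The forecaster thought the chloromethyl group would slow the removal of H9 somewhat, but that its effect on the barrier would stay small. The forecaster reasoned that the new alkene would get no special help, since it was thought to be terminal and unconjugated. From the heating that eliminations of this kind were assumed to need, the forecaster inferred its value for the barrier. For the geometry, the hydrogen was expected to sit roughly midway between carbon and oxygen, so the new bond to O5 should be longer than in the product yet clearly there. The bond from C3 to sulfur was expected to be stretched but still appreciable. The forecaster argued that all changes would be partial and synchronous, and it concluded that the transition state would be central.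

Then comes the calculation, geometry ahead of energy. The transferring hydrogen leaves H9-C9 at 1.10 Å at the reactant end of the path and ends in H9-O5 at 0.98 Å at the product end of the path. Between these two ends, the optimised saddle point has H9-O5 at 1.25 Å at the transition state and H9-C9 at 1.37 Å. On the new bond to oxygen, the forecast of 1.25 Å for H9-O5 came out exactly right, which counts as a hit.

The sulfur end is next. This bond starts as C3-S7 at 1.86 Å at the reactant end of the path, and the saddle point shows C3-S7 at 2.37 Å at the transition state. The forecast of 2.25 Å for C3-S7 came out 0.12 Å too short, which counts as a hit.

An energy needs a convention: the level is ωB97M-V/def2-TZVP//B3LYP-D3(BJ)/def2-SVP in the gas phase and the energies are given in free energy (harmonic, 1 M), unless something else is named; a barrier is counted from the reactant at its lowest located minimum. With that settled, the climb is a barrier in free energy (harmonic, 1 M) above the reactant at its lowest located minimum at ωB97M-V/def2-TZVP//B3LYP-D3(BJ)/def2-SVP in the gas phase that comes to 31.7 kcal/mol. As for the height, the blind forecast of 31.0 kcal/mol for the barrier in free energy (harmonic, 1 M) above the reactant at its lowest located minimum at ωB97M-V/def2-TZVP//B3LYP-D3(BJ)/def2-SVP in the gas phase came out 0.7 kcal/mol too low, which counts as a hit.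

What remains is how far each bond has come, and for that a further definition: the bond orders are of Wiberg's kind, in the IAO basis and the charges are IAO charges, at B3LYP-D3(BJ)/def2-SVP. At the hydrogen, H9-O5 has covered 53% of the way to its product bond order at the transition state, and H9-C9 has covered 55% of the way to its product bond order. At sulfur, C3-S7 has covered 47% of the way to its product bond order. The carbon pair appears as C9-C3 with a bond order of 1.36. On average the three forming and breaking bonds stand at 52% of their change in bond order. Regarding the place of the saddle point along the path, the blind forecast that the transition state would be central holds: the transition state is central.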